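Student: Which bonds have to break in `CCO[C@@:8]1(C)[O:4][O:2][O:5][CH2:6]1>>[O:5]=[CH2:6].CCO/[C:8](C)=[O+:4]/[O-:2]`?

Tutor: C8-C6 and O2-O5 have to break. As drawn, from left to right, this step is a cycloreversion of a primary ozonide to a carbonyl oxide and a carbonyl compound. The reactant `CCO[C@:8]1(C)[CH2:6][O:5][O:2][O:4]1` is a five-membered ring of C8, O4, O2, O5 and C6, with the three oxygens in an unbroken chain between the two carbons. C6 is a methylene end. C8 is a stereocentre bearing a methyl group and an ethoxy group, and in the ring it is bonded to O4 and C6. C8-C6 is the carbon-carbon bond of the ring, and O2-O5 joins the middle oxygen to the oxygen on C6. With both gone, the ring opens into two molecules. O5-C6 rises to a double bond in `C=O`. C8-O4 rises to a double bond in `CCO/[C:8](C)=[O+:4]/[O-:2]`, where O4 carries a positive formal charge and O2, now terminal, a negative one. Barriers from the reactant at its lowest located minimum, in electronic energy, in the gas phase, on geometries optimised at B3LYP-D3(BJ)/def2-SVP. From B3LYP-D3(BJ)/def2-SVP to B3LYP-D3(BJ)/def2-TZVP this step's barrier goes from 14.9 kcal/mol to 16.1 kcal/mol: by +1.2 kcal/mol. The 31 steps of its class computed alike show +0.5 kcal/mol in the median for that change, eight of ten between -0.2 kcal/mol and +1.3 kcal/mol: this step lies inside that span. In the median the class hardly moves, by +0.5 kcal/mol: what matters is the allowance; the barrier at B3LYP-D3(BJ)/def2-TZVP of a next step computed alike is estimated by its barrier at B3LYP-D3(BJ)/def2-SVP with the class's median added, give or take 0.8 kcal/mol: the sum lay that near in eight of ten or more of the steps counted. Taken as it is, this step's barrier at B3LYP-D3(BJ)/def2-SVP misses the one at B3LYP-D3(BJ)/def2-TZVP by 1.2 kcal/mol; once the median is added the distance is 0.7 kcal/mol (the sum: 15.4 kcal/mol): within the allowance. This step is itself among the 31 steps counted.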